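In `O=[C:1]1[C@H:4]2[CH:9]=[C:5](C(F)(F)F)[C@@H:7]([O:8]1)[C:3](c1ccco1)=[CH:2]2>>O=[C:1]=[O:8].FC(F)(F)[c:5]1[cH:9][cH:4][cH:2][c:3](-c2ccco2)[cH:7]1` the two bonds that have to break are C4-C1 and C7-O8, and the step makes no new bond between atoms that were apart. Both belong to the lactone bridge of the reactant `O=[C:1]1[O:8][C@H:7]2[C:3](c3ccco3)=[CH:2][C@@H:4]1[CH:9]=[C:5]2C(F)(F)F`, in which the carbonyl carbon C1 is joined to C4 and the ring oxygen O8 is joined to C7. As drawn, from left to right, this step is a retro-Diels-Alder loss of carbon dioxide from the bicyclic adduct of a 2-pyrone and an alkyne.

The reactant has two bridgehead carbons, C4 and C7, each carrying one hydrogen. Three bridges of two atoms each run between them: C1 and O8, which form the lactone; C9 and C5, joined by a double bond; and C2 and C3, joined by a second double bond. Any two of these bridges close a six-membered ring, and the two carbon bridges close the all-carbon ring C4, C9, C5, C7, C3, C2. The two breaking bonds differ in kind: C4-C1 joins carbon to carbon, and C7-O8 joins carbon to oxygen. C1 and O8 stay bonded to each other, and C1 keeps its carbonyl oxygen.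

The substituents stand on the carbon bridges. C5 bears the trifluoromethyl group and is bonded directly to the bridgehead C7. C3 bears a furan ring, attached through the carbon next to the furan oxygen, and it is also bonded directly to C7. So C7, the atom that gives up O8, stands between the two substituted alkene carbons. C4, the atom that gives up C1, has C9 and C2 as neighbours, and each of these carries one hydrogen.

With C4-C1 and C7-O8 broken, C1, O8 and the carbonyl oxygen leave as `O=[C:1]=[O:8]`, in which O8-C1 rises to a double bond. The all-carbon ring becomes the benzene ring of `FC(F)(F)[c:5]1[cH:9][cH:4][cH:2][c:3](-c2ccco2)[cH:7]1`. C4-C9, C4-C2, C5-C7 and C7-C3, drawn single in the reactant, gain double-bond character, while C9-C5 and C2-C3, drawn double there, become bonds of the same benzene ring. On that ring the trifluoromethyl group stands on C5 and the furan ring on C3, with C7 between them, and C7, C9, C4 and C2 each carry one hydrogen.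

How far a bond has come means the share that it has made of its change in Wiberg bond order between the path's two ends; energies are electronic, at B3LYP-D3(BJ)/def2-SVP, in the gas phase, counted from the minimum at the reactant end of the path. 16.4 kcal/mol up to the saddle point, -52.4 kcal/mol from end to end of the path. The saddle point in numbers: C4-C1 1.79 Å (bond order 0.60) and C7-O8 1.90 Å (bond order 0.47). 41%: so far, on the mean, the two breaking bonds have come at the saddle point; over 372 steps of the class, computed alike, the median is 39%, and the middle eight tenths run from 36% to 41%: this step lies at the upper edge of that span, within a point of its end. These steps split at their median reaction energy, -53.4 kcal/mol: the more downhill half has its saddle points at a median of 39%, the other half at 39%: within a point of each other: in this class the two halves do not part; this step is of the less downhill half. Three classes computed alike, in the order of their median reaction energies, each with that median and with the median of how far the bonds have come at its saddle points: this step's class, 372 steps: -53.4 kcal/mol, 39%; a 1,3-dipolar cycloaddition of a sulfine (a thiocarbonyl oxide) to an alkene, 511 steps: -32.1 kcal/mol, 37%; a cheletropic loss of sulfur dioxide from a 2,7-dihydrothiepine 1,1-dioxide to a hexa-1,3,5-triene whose middle double bond is cis along the chain, 106 steps: +12.3 kcal/mol, 64%. In 0 of every 100 steps of this step's class the bond that stands in C4-C1's place is further along at the saddle point than the one in C7-O8's, in 83 the other way round; in 17 the two are level or no call can be made; for this step no call can be made. A next step of this step's class has 3 points to allow for around the class's median: eight of ten or more of its steps keep within that. At the more reliable ωB97M-V/def2-TZVP the median reaction energy for the 1,3-dipolar cycloaddition of a sulfine to an alkene would be about -28 kcal/mol in place of -32.1 kcal/mol. At ωB97M-V/def2-TZVP the median reaction energy for the cheletropic loss of sulfur dioxide from a 2,7-dihydrothiepine 1,1-dioxide to a hexa-1,3,5-triene whose middle double bond is cis along the chain would be about +22 kcal/mol in place of +12.3 kcal/mol.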